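What sits on the reacting atoms can be read off the drawing before anything is computed: `C1CC([NH2+:7][BH3-:9])C1.O=[C:1]=[O:8]>>C1CC([NH:7][BH2:9])C1.O=[CH:1][OH:8]`. N7 carries a formal positive charge and bears H7, a second hydrogen, B9 and a ring of four carbons. B9 carries a formal negative charge and bears H9 and two further hydrogens. C1 stands between O8 and a second oxygen, doubly bonded to both. The step drawn here, read from left to right, is a transfer of two hydrogens from an amine borane to carbon dioxide. Reading the two sides against each other, H9-C1 forms, H7-O8 forms, H7-N7 breaks, B9-H9 breaks, and C1-O8 drops to a single bond.

Three things have to be known before this step can be judged. How high is the saddle point that connects the two sides? What separates those sides in energy? And how far does either number differ from level to level?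

The saddle point and the minima on both sides were optimised at B3LYP-D3(BJ)/def2-SVP, and every further level is a single point on those structures. A barrier needs a stated zero and a stated level: barriers are counted from the separated molecules; unless something else is named they are given in electronic energy, in the gas phase, at B3LYP-D3(BJ)/def2-SVP. For the height of the saddle point, the optimisation's own level yields a barrier in electronic energy above the separated molecules at B3LYP-D3(BJ)/def2-SVP in the gas phase that comes to 15.1 kcal/mol. For the two sides, the calculation finds a -0.9 kcal/mol reaction energy in electronic energy between the separate, relaxed molecules of the two sides at B3LYP-D3(BJ)/def2-SVP in the gas phase.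

Is each figure tied to the basis set? A single point with the basis set exchanged brings a barrier in electronic energy above the separated molecules at B3LYP-D3(BJ)/6-31G(d)//B3LYP-D3(BJ)/def2-SVP in the gas phase that comes to 17.5 kcal/mol. Set against B3LYP-D3(BJ)/def2-SVP, B3LYP-D3(BJ)/6-31G(d)//B3LYP-D3(BJ)/def2-SVP raises the barrier, counted from the separated molecules, by 2.4 kcal/mol, both in electronic energy in the gas phase. This single point also carries a 0.5 kcal/mol reaction energy in electronic energy between the separate, relaxed molecules of the two sides at B3LYP-D3(BJ)/6-31G(d)//B3LYP-D3(BJ)/def2-SVP in the gas phase.

The next name to test is B3LYP/6-31G(d): what does it report for the saddle point? Its single point comes with a barrier in electronic energy above the separated molecules at B3LYP/6-31G(d)//B3LYP-D3(BJ)/def2-SVP in the gas phase that comes to 21.7 kcal/mol. Set against B3LYP-D3(BJ)/def2-SVP, B3LYP/6-31G(d)//B3LYP-D3(BJ)/def2-SVP raises the barrier, counted from the separated molecules, by 6.6 kcal/mol, both in electronic energy in the gas phase. For the two sides it has a -0.9 kcal/mol reaction energy in electronic energy between the separate, relaxed molecules of the two sides at B3LYP/6-31G(d)//B3LYP-D3(BJ)/def2-SVP in the gas phase.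

What happens with a different functional on that basis set? Here the answer is a barrier in electronic energy above the separated molecules at M06-2X/6-31G(d)//B3LYP-D3(BJ)/def2-SVP in the gas phase that comes to 19.8 kcal/mol. Set against B3LYP-D3(BJ)/def2-SVP, M06-2X/6-31G(d)//B3LYP-D3(BJ)/def2-SVP raises the barrier, counted from the separated molecules, by 4.7 kcal/mol, both in electronic energy in the gas phase. Its figure for the two sides is a -0.4 kcal/mol reaction energy in electronic energy between the separate, relaxed molecules of the two sides at M06-2X/6-31G(d)//B3LYP-D3(BJ)/def2-SVP in the gas phase.

Back on the basis set of the optimisation, a further functional can be questioned. It returns a barrier in electronic energy above the separated molecules at PBE0-D3(BJ)/def2-SVP//B3LYP-D3(BJ)/def2-SVP in the gas phase that comes to 13.7 kcal/mol. Set against B3LYP-D3(BJ)/def2-SVP, PBE0-D3(BJ)/def2-SVP//B3LYP-D3(BJ)/def2-SVP lowers the barrier, counted from the separated molecules, by 1.4 kcal/mol, both in electronic energy in the gas phase. Across the two sides it returns a -0.1 kcal/mol reaction energy in electronic energy between the separate, relaxed molecules of the two sides at PBE0-D3(BJ)/def2-SVP//B3LYP-D3(BJ)/def2-SVP in the gas phase.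

One check remains, with functional and basis set both exchanged: what stands then? The single point delivers a barrier in electronic energy above the separated molecules at ωB97M-V/def2-TZVP//B3LYP-D3(BJ)/def2-SVP in the gas phase that comes to 22.3 kcal/mol. Set against B3LYP-D3(BJ)/def2-SVP, ωB97M-V/def2-TZVP//B3LYP-D3(BJ)/def2-SVP raises the barrier, counted from the separated molecules, by 7.2 kcal/mol, both in electronic energy in the gas phase. For the two sides it delivers a -0.4 kcal/mol reaction energy in electronic energy between the separate, relaxed molecules of the two sides at ωB97M-V/def2-TZVP//B3LYP-D3(BJ)/def2-SVP in the gas phase.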